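Question: which bonds change in the step `COC(=O)[C:8](C)=[C:6]=O.C1C[CH:2]=[CH:5]1>>COC(=O)[C@:8]1(C)[C:6](=O)[C@H:5]2CC[C@@H:2]12`, and what margin belongs on the computed barrier of a further step of its class?

As drawn, from left to right, this step is a [2+2] cycloaddition of a ketene with an alkene to a cyclobutanone.

Answer: two bonds have to be made: C8-C2 forms and C6-C5 forms. Two more change their drawn order: C8-C6 drops to a single bond, and C5-C2 drops to a single bond. In the ketene, C6 carries the ketene oxygen and is double-bonded to C8, while C8 carries a methyl group and a methyl ester group attached through its carbonyl carbon. The alkene is cyclobutene, a four-membered ring in which C2 and C5 are the doubly bonded carbons, each with one hydrogen, and the other two ring atoms are methylene groups. In the product, C8 is bonded to C2, C6, the methyl group and the ester group, and C6 is a ketone carbon between C8 and C5. The new four-membered ring of C8, C6, C5 and C2 shares C5-C2 with the ring of the alkene. C8, C5 and C2 are stereocentres, each drawn with a defined configuration.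

No structure was relaxed in a solvent model: each such model acts on the gas-phase geometries as they are; each barrier stands above the separated molecules; every barrier here is an electronic energy at B3LYP-D3(BJ)/def2-SVP.

This step has a barrier of 14.2 kcal/mol in the gas phase and one of 13.0 kcal/mol in a conductor-like polarizable continuum model of toluene: the change of medium shifts the barrier by -1.2 kcal/mol.

In the class as counted, 79 steps, the shift of the barrier has -1.7 kcal/mol as its median and -3.1 kcal/mol to -0.9 kcal/mol as the span of eight in ten; this step belongs to those counted and lies within that span.

Should a further step of the class come up, the estimate of the barrier in the conductor-like model of toluene is the value in the gas phase less 1.7 kcal/mol; the margin on that is 1.4 kcal/mol (so far does the span reach from its median); that margin is on the change of medium alone; the margin of this class is larger than half of its median shift (1.4 kcal/mol against 1.7 kcal/mol): in eight of ten counted steps the barrier shifts the same way, by -3.1 kcal/mol at one end and -0.9 kcal/mol at the other.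

With this step's own numbers the rule reads 14.2 kcal/mol less 1.7 kcal/mol, or 12.5 kcal/mol, and the calculation in the conductor-like model of toluene has 13.0 kcal/mol, and that leaves 0.5 kcal/mol, inside the margin; had nothing been taken off, 1.2 kcal/mol would lie between the two.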